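In `CC(=O)OC[CH2:7][C:8](=[O:6])[N-:4][N+:5](C)(C)C>>CC(=O)OC[CH2:7][N:4]=[C:8]=[O:6].C[N:5](C)C`, C7-N4 forms, while C7-C8 and N4-N5 break. As drawn, from left to right, this step is a Curtius-type rearrangement of an N-acyl aminimide, the carbon group passing from the acyl carbon to nitrogen as the tertiary amine leaves.

What is the molecule on the left? `CC(=O)OC[CH2:7][C:8](=[O:6])[N-:4][N+:5](C)(C)C` is an acetate ester of a two-carbon chain, and the methylene C7 at the end of that chain is bonded to the acyl carbon C8. C8 carries O6 by a double bond and N4 by a single bond. N4 bears a formal negative charge and is bonded to N5, which bears a formal positive charge and three methyl groups.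

What stands on the right? There are two molecules. `CC(=O)OC[CH2:7][N:4]=[C:8]=[O:6]` is an isocyanate, with N4 bonded to C7 and to C8, and with O6 on C8 by a double bond. `C[N:5](C)C` is trimethylamine, the amine built on N5.

What is different at the reacting atoms? C7 has N4 as its partner in place of C8. C8 has lost its only carbon neighbour, and N4 and O6 are the two atoms bonded to it on the product side. C8-N4 rises to a double bond. Neither N4 nor N5 has a formal charge on the product side.

The energies are electronic, in the gas phase; both levels are run on one set of geometries, from B3LYP-D3(BJ)/def2-SVP; by reaction energy is meant the difference between the separate, relaxed molecules of the two sides. The reaction energy of this step is -13.3 kcal/mol at M06-2X/def2-TZVP, -12.5 kcal/mol at ωB97M-V/def2-TZVP: a shift of +0.8 kcal/mol. In this class, with 33 steps counted, the shift has its median at +1.1 kcal/mol; +0.7 kcal/mol to +1.3 kcal/mol holds eight of ten; among those counted, this step lies inside that span. With a further step of this class in hand, its reaction energy at M06-2X/def2-TZVP plus 1.1 kcal/mol stands for the one at ωB97M-V/def2-TZVP, give or take 0.4 kcal/mol (how far that span reaches from its median); it is the shift's spread that the margin measures: how near either level comes to the true value is another matter. On this step: -13.3 kcal/mol plus 1.1 kcal/mol gives -12.2 kcal/mol; at ωB97M-V/def2-TZVP the calculation gives -12.5 kcal/mol; the two values lie 0.3 kcal/mol apart, inside the margin; without the median shift the two values lie 0.8 kcal/mol apart.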